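`CCC[C@:2]1(CC)[CH2:1][C:5](=O)[O:4]1>>CCC[C:2](CC)=[O:4].O=[C:5]=[CH2:1]`

`CC[C@@:2]1(c2cc(F)cc(F)c2)[CH2:1][C:5](=O)[O:4]1>>CC[C:2](c1cc(F)cc(F)c1)=[O:4].O=[C:5]=[CH2:1]`

The two reactions drawn here belong to one class: read from left to right, each is a [2+2] cycloreversion of a beta-lactone to a ketene and a carbonyl compound.

Same in both reactions: the reactant has a four-membered ring of three carbons and one oxygen. In the propyl member and the 3,5-difluorophenyl member alike, that ring runs from C2 to C1 to C5 to O4 and back to C2. C1 is a methylene carbon. C5 is the lactone carbonyl carbon, with its carbonyl oxygen outside the ring. O4 is the ring oxygen. C2 is bonded to C1 and O4 and carries two groups outside the ring, one of them an ethyl group in both members.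

Two ring bonds break, C1-C2 and O4-C5, and the ring comes apart into two separate molecules. C1-C5 rises to a double bond, and C2-O4 rises to a double bond.

The one group that is changed is the other substituent on C2, which puts it directly on a reacting atom. In the propyl member it is a straight chain of three carbons, joined through its end carbon. In the 3,5-difluorophenyl member it is a benzene ring joined through one ring carbon, with a fluorine at each of the two meta positions.

C2 and O4 end up in a ketone: ethyl propyl ketone for the propyl member, ethyl 3,5-difluorophenyl ketone for the 3,5-difluorophenyl member. C1 and C5, with the carbonyl oxygen on C5, end up as ketene, the product both members share.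

Both levels use one set of geometries, optimised at B3LYP-D3(BJ)/def2-SVP; every barrier below is an electronic energy in the gas phase; two barriers that lie 1.0 kcal/mol or less apart count as too close to call; either member's barrier starts from the reactant at its lowest located minimum.

For the propyl member the barrier at B3LYP/def2-SVP is 52.2 kcal/mol, for the 3,5-difluorophenyl member it is 49.6 kcal/mol; the gap is 2.6 kcal/mol, and the lower barrier is the 3,5-difluorophenyl member's.

The propyl member's barrier stands at 51.0 kcal/mol and the 3,5-difluorophenyl member's at 49.1 kcal/mol at B3LYP-D3(BJ)/def2-SVP, a gap of 1.9 kcal/mol with the 3,5-difluorophenyl member as the lower.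

With the change of level the propyl member's barrier moves by -1.2 kcal/mol and the 3,5-difluorophenyl member's by -0.5 kcal/mol; taken as the 3,5-difluorophenyl member's barrier less the propyl member's, the gap is -2.6 kcal/mol at B3LYP/def2-SVP and -1.9 kcal/mol at B3LYP-D3(BJ)/def2-SVP, a move of 0.7 kcal/mol.

For the 88 pairs counted in this class, which 98 reactions make up, 0.6 kcal/mol is the median size of a barrier's move and 0.1 kcal/mol that of a gap's; eight of ten gaps move by 0.4 kcal/mol or less; taken over the 66 pairs whose gap is called at B3LYP/def2-SVP: the same order at B3LYP-D3(BJ)/def2-SVP in 65, the other order in none, too close to call in 1; this pair is among those counted.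

When a further pair of the class is taken up, the gap at B3LYP-D3(BJ)/def2-SVP is estimated as the gap at B3LYP/def2-SVP, plus or minus 0.4 kcal/mol in eight cases of ten; against a gap's 0.1 kcal/mol, a barrier's own median move is 0.6 kcal/mol: twice as much or more; what is counted is what the change of level does to a pair's gap, not the error of either level.

With 0.7 kcal/mol, the move of this pair's gap lies beyond the allowance of 0.4 kcal/mol; the 3,5-difluorophenyl member has the lower barrier at B3LYP/def2-SVP and at B3LYP-D3(BJ)/def2-SVP alike: the order holds.

How often such an estimate holds was counted on some computed cases of the class; for further cases it may hold less often.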